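Student: How high is the barrier when `[O-:8][N+:2]#[C:7]Br` adds to `[CH2:4]=[CH:5]SC`, and how does the number depend on the level that is asked?

Tutor: Begin with the ring of atoms in which the bonds change. At the saddle point the reacting atoms form a ring of five atoms: C7, N2 and O8 from `Br[C:7]#[N+:2][O-:8]`, C4 and C5 from `CS[CH:5]=[CH2:4]`. C7 carries the bromine, and C5 carries the methylthio group. Read the whole step as `Br[C:7]#[N+:2][O-:8].CS[CH:5]=[CH2:4]>>CS[C@H:5]1[O:8][N:2]=[C:7](Br)[CH2:4]1`. Two bonds form. C7-C4 is a new bond between the bromine-bearing carbon and the methylene end of the alkene. O8-C5 is a new bond between the oxide oxygen and the carbon next to sulfur. Inside the ring, C7-N2, drawn triple in the reactant, is drawn double in the product. C4-C5 drops to a single bond. The product `CS[C@@H:5]1[CH2:4][C:7](Br)=[N:2][O:8]1` is a heterocycle in which O8 and N2 remain neighbours.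

The geometries come from B3LYP-D3(BJ)/def2-SVP; the other levels are single points on those structures. What does each level make of the climb to this saddle point? And what does each make of the energy between the two sides?

A convention before any value: what follows is electronic energy at B3LYP-D3(BJ)/def2-SVP in the gas phase wherever nothing else is named, with each barrier counted from the separated molecules.

As for the climb, with the saddle point and the minima on both sides kept as optimised at B3LYP-D3(BJ)/def2-SVP, the barrier in electronic energy above the separated molecules in the gas phase comes to 2.1 kcal/mol at B3LYP-D3(BJ)/def2-SVP, 7.4 kcal/mol at ωB97X-D/def2-SVP and 9.3 kcal/mol at ωB97X-D/def2-TZVP.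

Now the energy between the two sides. The geometry's own level yields a reaction energy in electronic energy between the separate, relaxed molecules of the two sides at B3LYP-D3(BJ)/def2-SVP in the gas phase that comes to -51.8 kcal/mol. The second level returns a reaction energy in electronic energy between the separate, relaxed molecules of the two sides at ωB97X-D/def2-SVP//B3LYP-D3(BJ)/def2-SVP in the gas phase that comes to -57.0 kcal/mol. The third level has a reaction energy in electronic energy between the separate, relaxed molecules of the two sides at ωB97X-D/def2-TZVP//B3LYP-D3(BJ)/def2-SVP in the gas phase that comes to -53.8 kcal/mol.

That leaves the shifts of the barrier against the geometry's own level, in the same order. For the second level, going from B3LYP-D3(BJ)/def2-SVP to ωB97X-D/def2-SVP//B3LYP-D3(BJ)/def2-SVP, in electronic energy in the gas phase, raises the barrier, counted from the separated molecules, by 5.3 kcal/mol. For the third level, going from B3LYP-D3(BJ)/def2-SVP to ωB97X-D/def2-TZVP//B3LYP-D3(BJ)/def2-SVP, in electronic energy in the gas phase, raises the barrier, counted from the separated molecules, by 7.2 kcal/mol.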